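When `COCN=[N+]=[N-]` meets `C/C=C\[N+](=O)[O-]`, which nitrogen of the azide ends up bonded to the carbon that carries the nitro group?

For anyone planning this cycloaddition at the bench, that question decides which of two ring products to look for in the crude mixture. One answer, with atom labels, is `COC[N:8]=[N+:7]=[N-:9].C/[CH:5]=[CH:4]\[N+](=O)[O-]>>COC[N:8]1[N:7]=[N:9][C@H:4]([N+](=O)[O-])[C@@H:5]1C`. In the azide, N8 carries the methoxymethyl group, N7 stands in the middle and N9 is the bare terminal nitrogen. On the other partner, C4 carries the nitro group and C5 carries the methyl group.

The fork is plain from those labels. The nitro-bearing carbon at terminal nitrogen path makes N9-C4 and N8-C5, and it gives `COC[N:8]1[N:7]=[N:9][C@H:4]([N+](=O)[O-])[C@@H:5]1C`. The nitro-bearing carbon at substituted nitrogen path pairs the atoms the other way, makes N8-C4 and N9-C5, and gives `COC[N:8]1[N:7]=[N:9][C@H:5](C)[C@@H:4]1[N+](=O)[O-]`. Each path forms two bonds, and N8, N7, N9, C4 and C5 close into a five-membered ring. In the same step, N8-N7 drops to a single bond and C4-C5 drops to a single bond. The same atoms react on both paths, and only the pairing differs.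

That leaves three questions for the calculation. How do the two new bonds compare at each transition state? How high is each barrier? And what tells the two transition states apart?

A note on terms comes in here: the charges are IAO charges and the bond orders are of Wiberg's kind, in the IAO basis, at B3LYP-D3(BJ)/def2-SVP.

Take the new bonds path by path. N8-C5 at the transition state of the nitro-bearing carbon at terminal nitrogen path, 2.08 Å, is shorter than N9-C4, 2.21 Å. On the rival path the pairing changes, and N8-C4 at the transition state of the nitro-bearing carbon at substituted nitrogen path, 2.08 Å, and N9-C5, 2.07 Å, are about the same. Where do these saddle points stand along their paths? The transition state is early in both paths.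

Now for the energies, and the level is ωB97M-V/def2-TZVP//B3LYP-D3(BJ)/def2-SVP in the gas phase, the energies are given in electronic energy and a barrier is counted from the separated molecules, unless something else is named. Both barriers come from the same pair of starting molecules. Going from the nitro-bearing carbon at terminal nitrogen path to the nitro-bearing carbon at substituted nitrogen path raises the barrier in electronic energy above the separated molecules at ωB97M-V/def2-TZVP//B3LYP-D3(BJ)/def2-SVP in the gas phase by 3.0 kcal/mol, from 16.8 kcal/mol to 19.8 kcal/mol. On that comparison, the nitro-bearing carbon at terminal nitrogen path is favoured over the nitro-bearing carbon at substituted nitrogen path, of the paths computed.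

What do the atoms carry at the two transition states? The substituted nitrogen is the place to begin. The charge on N8 at the transition state of the nitro-bearing carbon at terminal nitrogen path, -0.21 e, and that at the transition state of the nitro-bearing carbon at substituted nitrogen path, -0.20 e, are about the same. The terminal nitrogen comes next, with N9 with a charge of -0.14 e at the transition state of the nitro-bearing carbon at terminal nitrogen path and N9 with a charge of -0.16 e at the transition state of the nitro-bearing carbon at substituted nitrogen path. For the carbon with the nitro group, the two saddle points give C4 with a charge of -0.14 e at the transition state of the nitro-bearing carbon at terminal nitrogen path and C4 with a charge of -0.08 e at the transition state of the nitro-bearing carbon at substituted nitrogen path. For the carbon with the methyl group, the pair is C5 with a charge of -0.06 e at the transition state of the nitro-bearing carbon at terminal nitrogen path and C5 with a charge of -0.11 e at the transition state of the nitro-bearing carbon at substituted nitrogen path.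

The two ring products also have energies of their own. Setting them side by side, the reaction energy in electronic energy between the separate, relaxed molecules of the two sides at ωB97M-V/def2-TZVP//B3LYP-D3(BJ)/def2-SVP in the gas phase on the nitro-bearing carbon at terminal nitrogen path, -31.6 kcal/mol, is higher than that on the nitro-bearing carbon at substituted nitrogen path, -35.3 kcal/mol.

One last look concerns the method used for the geometries, which has barrier figures of its own, and there the barrier in electronic energy above the separated molecules at B3LYP-D3(BJ)/def2-SVP in the gas phase on the nitro-bearing carbon at terminal nitrogen path, 10.3 kcal/mol, is lower than that on the nitro-bearing carbon at substituted nitrogen path, 13.3 kcal/mol.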